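Student: Which bonds change in `CC[CH:1]=[C:4]=O.CC[C:6](C)=[C:5]=O>>CC[C@H:1]1[C:4](=O)[C@:6](C)(CC)[C:5]1=O`, and what barrier do two kinds of calculation give for this step?

Tutor: Two bonds have to be made, C1-C5 and C4-C6, while C1-C4 drops to a single bond and C6-C5 drops to a single bond. As drawn, from left to right, this step is a [2+2] cycloaddition of two ketenes to a cyclobutane-1,3-dione. One molecule, `CC[CH:1]=[C:4]=O`, is a ketene in which C1 carries one hydrogen and an ethyl group and is doubly bonded to C4, and C4 carries a doubly bonded oxygen. The other, `CC[C:6](C)=[C:5]=O`, is a ketene in which C6 carries a methyl group and an ethyl group and is doubly bonded to C5, and C5 carries its own doubly bonded oxygen. The product, `CC[C@H:1]1[C:4](=O)[C@:6](C)(CC)[C:5]1=O`, holds a new four-membered ring of C1, C4, C6 and C5. C4 and C5 are now ring carbonyl carbons, each bonded to both C1 and C6. C1 is a ring carbon bearing hydrogen and ethyl, and C6 is a quaternary ring carbon bearing methyl and ethyl. The geometries come from B3LYP-D3(BJ)/def2-SVP; the barriers, electronic energies in the gas phase, count from the separated molecules. This step's barrier is 17.1 kcal/mol at B3LYP-D3(BJ)/def2-SVP and 20.3 kcal/mol at B3LYP-D3(BJ)/def2-TZVP: it moves by +3.2 kcal/mol. The class's own record, 50 steps computed alike: a median move of +3.1 kcal/mol, eight of ten from +1.8 kcal/mol to +4.0 kcal/mol: this step lies inside that span. The rule to carry over to a next step of this class computed alike: barrier at B3LYP-D3(BJ)/def2-SVP plus the class's median gives the barrier at B3LYP-D3(BJ)/def2-TZVP, within 1.3 kcal/mol for eight of ten or more of the steps counted. With nothing added this step's barriers at B3LYP-D3(BJ)/def2-SVP and at B3LYP-D3(BJ)/def2-TZVP lie 3.2 kcal/mol apart; the sum with the median, 20.2 kcal/mol, is 0.1 kcal/mol off, within the allowance. This step is itself among the 50 steps counted.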